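Start with what sits around the reacting atoms. In `CC(=O)[C:3]#[N+:8][O-:5]` the carbon C3 carries an acetyl group and is triply bonded to N8, which bears the formal positive charge; O5 at the end bears the negative one. In `C/[CH:4]=[CH:6]/C=O` the double bond C6-C4 has a methyl group on C4 and an aldehyde group on C6, the two on opposite sides of the alkene. The product `CC(=O)[C:3]1=[N:8][O:5][C@H:4](C)[C@H:6]1C=O` is a ring of five atoms as drawn.

To get there, C3-C6 forms and O5-C4 forms. The bond C3-N8 drops to a double bond, and C6-C4 drops to a single bond. At the saddle point the reacting atoms form a ring of five atoms. The carbon of the dipole ends up next to the aldehyde-bearing carbon, and the oxygen ends up on the methyl-bearing one.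

What a synthetic chemist wants to know next is plain. How high is the climb from the two free molecules to that saddle point? And is the answer one number, or does it depend on how the energy of the same geometry is evaluated?

A convention comes before any energy: unless something else is named, an energy here is an electronic energy at ωB97M-V/def2-TZVP on geometries from B3LYP-D3(BJ)/def2-SVP in the gas phase, and a barrier is counted from the separated molecules. With that convention the saddle point has a barrier of 10.3 kcal/mol in electronic energy above the separated molecules at ωB97M-V/def2-TZVP//B3LYP-D3(BJ)/def2-SVP in the gas phase.

What do the other methods say about the very same structures? Set side by side, keeping the structures of the saddle point and of the minima on both sides as B3LYP-D3(BJ)/def2-SVP gave them, the barrier in electronic energy above the separated molecules in the gas phase is 5.4 kcal/mol at B3LYP-D3(BJ)/def2-SVP, 8.7 kcal/mol at PBE0-D3(BJ)/def2-TZVP, 10.9 kcal/mol at ωB97X-D/6-311+G(d,p), 9.0 kcal/mol at ωB97X-D/def2-SVP and 10.3 kcal/mol at ωB97M-V/def2-TZVP.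

Each of these can also be read as a shift against the method that supplied the geometries. In the calculation, going from B3LYP-D3(BJ)/def2-SVP to PBE0-D3(BJ)/def2-TZVP//B3LYP-D3(BJ)/def2-SVP, in electronic energy in the gas phase, raises the barrier, counted from the separated molecules, by 3.3 kcal/mol. Next, going from B3LYP-D3(BJ)/def2-SVP to ωB97X-D/def2-SVP//B3LYP-D3(BJ)/def2-SVP, in electronic energy in the gas phase, raises the barrier, counted from the separated molecules, by 3.6 kcal/mol. Finally, going from B3LYP-D3(BJ)/def2-SVP to ωB97X-D/6-311+G(d,p)//B3LYP-D3(BJ)/def2-SVP, in electronic energy in the gas phase, raises the barrier, counted from the separated molecules, by 5.5 kcal/mol.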